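What actually changes in this molecule, atom by atom, between the two sides of the arrow?

Take it from the drawing, with the groups on the reacting atoms in view: `COC(=O)c1ccc([C:5]#[N+:7][CH-:4][C:9](OC)=[O:2])cc1>>COC(=O)c1ccc(-[c:5]2[o:2][c:9](OC)[cH:4][n:7]2)cc1`.

As drawn, from left to right, this step is a ring closure of a C-acyl nitrile ylide to an oxazole.

Begin on the left. C5 carries a benzene ring, and that ring holds a methyl ester group para to C5. C9 carries a methoxy group, and O2 is its doubly bonded oxygen, which makes an ester group of C9, O2 and the methoxy group, attached to C4. C4 carries one hydrogen and the formal negative charge, and N7 carries the formal positive charge. The reacting atoms form an open chain that runs from C5 through N7 and C4 to C9 and ends at O2. C5-N7 is drawn as a triple bond, C4-C9 as a single bond.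

The right side is again one molecule, and none of its atoms bears a formal charge. It holds a five-membered ring of one nitrogen, one oxygen and three carbons.

The new bond is C5-O2, which joins the two ends of the chain and closes that ring. C9-O2 drops to a single bond, and O2 is now the ring oxygen. C4-C9 rises to a double bond. Written with alternating bonds, the ring has a double bond at C5-N7, where the left side has a triple bond.

The level is B3LYP-D3(BJ)/def2-SVP in the gas phase, for geometries and harmonic frequencies too; a reaction energy here is the product side's energy less the reactant side's, taken between the reactant and the product, each at its lowest located minimum; the class is one in which one molecule becomes another; each species counts as an ideal gas at 1 atm, 298.15 K; what is called the entropy term is minus the temperature times the change of entropy: plus where entropy is lost, minus where it is gained.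

A correction of +4.1 kcal/mol leads from this step's reaction energy of -23.3 kcal/mol in electronic energy to -19.2 kcal/mol in free energy.

Of this correction +1.2 kcal/mol is zero-point energy and thermal enthalpy and +2.9 kcal/mol the entropy term.

Across all classes, over 17,607 computed steps in which one molecule becomes another (none larger than 26 non-hydrogen atoms), +0.1 kcal/mol is the median correction, and from -1.6 kcal/mol to +3.1 kcal/mol lie four in five; where no class is known, the rule by the count of molecules adds nothing to the electronic reaction energy; keep a margin of 3.0 kcal/mol.

Counting this class alone, 54 steps give a median correction of +4.0 kcal/mol, four in five between +2.9 kcal/mol and +4.7 kcal/mol; this step lies inside that range.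

With the class known, add 4.0 kcal/mol to a further step's electronic reaction energy to get the one in free energy, with a margin of 1.1 kcal/mol (how far that range reaches from its median: at least four in five of the counted steps stay within that margin); a margin here is on the correction alone, not on the reaction energy's own accuracy.

Worked on this step, the rule by the count of molecules keeps -23.3 kcal/mol; the calculation has -19.2 kcal/mol; the two lie 4.1 kcal/mol apart, outside the count's margin of 3.0 kcal/mol.

By the class's median, -23.3 kcal/mol plus 4.0 kcal/mol, the estimate for this step is -19.3 kcal/mol: a gap of 0.1 kcal/mol to the computed -19.2 kcal/mol, inside the class's margin of 1.1 kcal/mol; on this step the class's rule is the closer of the two. B3LYP-D3(BJ)/def2-SVP puts this step's electronic reaction energy too high: on the same geometries ωB97M-V/def2-TZVP gives -30.6 kcal/mol.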